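`O=[C:5]1[CH:1]=[C:4](c2ccccc2)[C@@H:7]1Br>>O=[C:5]=[CH:1]/[C:4](c1ccccc1)=[CH:7]/Br`

`O=[C:5]1[CH:1]=[C:4](c2ccccc2)[C@H:7]1C(F)(F)F>>O=[C:5]=[CH:1]/[C:4](c1ccccc1)=[CH:7]/C(F)(F)F`

Taken from left to right as drawn, the one reaction is an electrocyclic ring opening of a cyclobutenone to a vinylketene and so is the other.

The bromo member and the trifluoromethyl member have the same core, the atoms C5, C1, C4 and C7, and the same bond changes on it. Each left-hand side is a four-membered ring, a cyclobutenone. In that ring, C5 is the carbonyl carbon, C1 carries a hydrogen and is double-bonded to C4, C4 bears the phenyl group, and C7 carries a hydrogen and the varied group and is bonded to both C4 and C5. Each right-hand side is an open-chain vinylketene, with the atoms in the sequence oxygen, C5, C1, C4, C7. The bond C5-C7 breaks, and the ring is gone. C5-C1 rises to a double bond, which completes the ketene unit with the carbonyl oxygen on C5. C4-C7 rises to a double bond, and C1-C4 drops to a single bond. One group differs between the two: the bromo member has a bromine atom on C7, and the trifluoromethyl member has a trifluoromethyl group, bound through its carbon to C7. On both sides of each reaction this group sits directly on C7, an atom whose bonds change. On the left-hand side, C7 is one end of the bond C5-C7 that breaks; on the right-hand side, the group stands on the new double bond C4-C7.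

Only the medium changes; the reaction energies stay electronic and at B3LYP-D3(BJ)/def2-SVP; reactants and products keep their gas-phase structures, and the solvent model is applied to these in a single-point calculation; one definition serves both members: right-hand side less left-hand side, taken between the reactant and the product, each at its lowest located minimum; two reaction energies within 1.0 kcal/mol of each other are too close to call; otherwise the more negative one is named as the lower.

The reaction energies in the gas phase are 2.9 kcal/mol (the bromo member) and 4.1 kcal/mol (the trifluoromethyl member): the bromo member is lower in reaction energy by 1.2 kcal/mol.

The bromo member's reaction energy in a conductor-like polarizable continuum model of toluene amounts to 4.3 kcal/mol, the trifluoromethyl member's to 5.2 kcal/mol: too close to call, the difference being 0.9 kcal/mol.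

On paper, the trifluoromethyl member's reaction forwards and the bromo member's backwards add up to an exchange, whose energy is the trifluoromethyl member's reaction energy less the bromo member's.

From the gas phase to the conductor-like model of toluene, +1.4 kcal/mol is the shift of the bromo member's reaction energy and +1.1 kcal/mol that of the trifluoromethyl member's; the difference between the two changes by 0.3 kcal/mol, from +1.2 kcal/mol to +0.9 kcal/mol.

The count for this class covers 275 pairs built from 256 reactions: a reaction energy shifts by 1.0 kcal/mol in the median, a difference by 0.3 kcal/mol (sizes only); eight in ten differences change by 0.5 kcal/mol at most; for the 198 pairs that can be ranked in the gas phase, the ranking in the conductor-like model of toluene is the same in 188, reversed in none and too close to call in 10; that count includes this pair.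

If a further pair from the class is to be judged, take the difference in the conductor-like model of toluene to be its value in the gas phase: within 0.5 kcal/mol of that value eight times out of ten; of the 198 ranked pairs the ranking survives in 188; single reaction energies are shifted at least twice as much, 1.0 kcal/mol against 0.3 kcal/mol in the median; agreement between the two settings is counted; the accuracy of the continuum model is a separate matter.

The rule, applied to this pair, misses by 0.3 kcal/mol, within the 0.5 kcal/mol allowed; the bromo member lies lower in the gas phase, while in the conductor-like model of toluene no lower member can be named.

How often such an estimate holds was counted on some computed cases of the class; for further cases it may hold less often.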